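The ring in which the bonds change is the one of four reacting atoms at the saddle point of `C=[CH:8][N:7](N)/[C:1](N)=[N:4]/C>>C=[CH:8][N:4](C)/[C:1](N)=[N:7]/N`. A class here gathers steps in which the same bonds change; in this step a carbon-nitrogen bond forms, a carbon-nitrogen bond breaks, a carbon-nitrogen single bond becomes a double bond and a carbon-nitrogen double bond becomes a single bond; its fellow members are steps that start from one molecule, from a public data set, recomputed here. Membership goes by the changing bonds and by which of them share an atom, not by what else the molecule bears; the largest member has 9 non-hydrogen atoms. The reactant is a guanidine, with three nitrogens on the central carbon C1. N4 is joined to C1 by the double bond and carries a methyl group. N7 is joined to C1 by a single bond and carries two further groups: an amino group, attached through a nitrogen-nitrogen bond, and a vinyl group. C8 is the carbon of that vinyl group bonded to N7; it bears one hydrogen and is tied to the methylene end by a carbon-carbon double bond. The third nitrogen on C1 is a plain amino group. N4 has no bond to C8 in the reactant, and the path between these two atoms runs over C1 and N7. In the reaction, N7-C8 breaks and C8-N4 forms, and the vinyl group changes from one nitrogen of the guanidine to another. Within the guanidine, N7-C1 rises to a double bond and C1-N4 drops to a single bond. In the product, N4 bears the methyl group and the vinyl group, while N7 bears the amino group and is double-bonded to C1. B3LYP-D3(BJ)/def2-SVP for energies, geometries and harmonic frequencies alike, an ideal gas at 298.15 K and 1 atm; in this class one molecule passes through the saddle point, and barriers count from the minimum at the reactant end of the path. A Gibbs free energy of activation adds to the electronic barrier the changes in zero-point energy, thermal enthalpy and, times minus the temperature, entropy. For this step the calculation gives 56.1 kcal/mol in electronic energy and 54.0 kcal/mol in free energy: its correction is -2.1 kcal/mol. Four in five of 76 counted steps of the class show a correction from -3.2 kcal/mol to -0.7 kcal/mol, median -1.8 kcal/mol; this step's correction lies inside that range. The rule to carry over: electronic barrier less 1.8 kcal/mol gives the barrier in free energy, within 1.4 kcal/mol for at least four in five counted steps. On this step the rule predicts 54.3 kcal/mol, the calculation finds 54.0 kcal/mol, 0.3 kcal/mol away, inside the margin.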